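`C=[C:3]([N+:1](=O)[O-])[CH2:9]C`

Four atoms form the ring in which the bonds change: C3, N1, C9 and H9. The reaction as drawn is `C=[C:3]([N+:1](=O)[O-])[CH2:9]C>>C=[CH:3][C@H:9](C)[N+:1](=O)[O-]`.

On the left, C3 is the inner carbon of a carbon-carbon double bond, with a methylene end as its partner, and it carries the nitro group through N1. Its neighbour C9 carries a methyl group, one plain hydrogen and H9. On the right, C3 stands in the double bond with the former H9 on it, and C9 carries the methyl group, its plain hydrogen and the nitro group through N1. The double bond stands between the same two carbons on both sides. Four bonds are touched. C9-H9 breaks. N1-C3 breaks. C3-H9 forms. C9-N1 forms. H9 and the nitro group trade places between the two neighbouring carbons, and C9 is a stereocentre as drawn.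

The path is read here along those four distances. For its energies, barriers are counted from the minimum at the reactant end of the path; unless something else is named they are given in electronic energy, in the gas phase, at B3LYP-D3(BJ)/def2-SVP. For its bonds, the charges are IAO charges and the bond orders are of Wiberg's kind, in the IAO basis.

Look at N1-C3 and C9-H9 at a point on the climb: at 24% of the stretch of the path in which the bonds change the electronic energy at B3LYP-D3(BJ)/def2-SVP in the gas phase is 48.7 kcal/mol above the minimum at the reactant end of the path, with C3-H9 at 2.09 Å (bond order 0.01), C9-N1 at 2.99 Å (0.01), C9-H9 at 1.11 Å (0.90), N1-C3 at 2.32 Å (0.40).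

Where does the transition state lie? The transition state lies at 44% of the stretch of the path in which the bonds change.

How high does it stand? The calculation gives a barrier in electronic energy above the minimum at the reactant end of the path at B3LYP-D3(BJ)/def2-SVP in the gas phase that comes to 99.7 kcal/mol. Beside it comes a barrier in electronic energy above the minimum at the reactant end of the path at ωB97M-V/def2-TZVP//B3LYP-D3(BJ)/def2-SVP in the gas phase that comes to 98.1 kcal/mol.

How do C3, N1, C9 and H9 stand at the saddle point? At 44% of the stretch of the path in which the bonds change the electronic energy at B3LYP-D3(BJ)/def2-SVP in the gas phase is 99.7 kcal/mol above the minimum at the reactant end of the path, with C3-H9 at 1.35 Å (bond order 0.44), C9-N1 at 2.80 Å (0.01), C9-H9 at 1.46 Å (0.38), N1-C3 at 2.61 Å (0.03).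

How far have the four bonds come there as a set? The four forming and breaking bonds have made 51% of their change in bond order at the transition state, on average: by that measure (under 40% early, over 60% late) it is central; where it lies on the way, in per cent of the stretch, is another measure.

Do the four bonds change together or one after the other? Along the path N1-C3 changes before C3-H9, and along the path C3-H9 changes before C9-N1. For the two bonds to H9, along the path C9-H9 and C3-H9 change together. Along the path the bonds change in one stage. On the stretch itself, N1-C3 reaches half of its change at 20% of the stretch of the path in which the bonds change, C9-H9 reaches half of its change at 43% of that stretch and C9-N1 reaches half of its change at 77% of that stretch.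

Now look at C3-H9 and C9-N1 at a point on the far side of the transition state: at 99% of the stretch of the path in which the bonds change the electronic energy at B3LYP-D3(BJ)/def2-SVP in the gas phase is 18.0 kcal/mol above the minimum at the reactant end of the path, with C3-H9 at 1.10 Å (bond order 0.93), C9-N1 at 1.82 Å (0.68), C9-H9 at 2.20 Å (0.00), N1-C3 at 2.80 Å (0.00).

The point at 99% of that stretch is not the path's end: its energy stands 15.1 kcal/mol above the minimum at the product end of the path. The calculation finds a reaction energy in electronic energy between the minima at the two ends of the path at B3LYP-D3(BJ)/def2-SVP in the gas phase that comes to 2.9 kcal/mol.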